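`C[C@:4]1([CH:1]=O)[CH:2]=[CH:5][CH:8]=[C:7]1c1ccc([N+](=O)[O-])cc1`

Let us start with the groups on the ring. C4 carries two substituents, a methyl group and a formyl group attached through C1. Its neighbour C7 carries a para-nitrophenyl group, and its other neighbour, C2, carries one hydrogen. We write the whole step on the board: `C[C@:4]1([CH:1]=O)[CH:2]=[CH:5][CH:8]=[C:7]1c1ccc([N+](=O)[O-])cc1>>C[C:4]1=[C:7](c2ccc([N+](=O)[O-])cc2)[CH:8]=[CH:5][C@@H:2]1[CH:1]=O`. The ring in this drawing has five carbons.

The step drawn here, read from left to right, is a [1,5]-sigmatropic shift of an acyl group around a cyclopentadiene ring.

Reading the drawing bond by bond, C1-C4 breaks and C1-C2 forms. C4-C7 rises to a double bond, and so does C5-C8, while C2-C5 and C8-C7 each drop to a single bond. The methyl group stays on C4, and C2 now holds both its hydrogen and the formyl group.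

What we want to know is how high the saddle point between these two structures stands. And when we say "the barrier", which number do we mean? We need a convention for the count: the level is ωB97M-V/def2-TZVP//B3LYP-D3(BJ)/def2-SVP in the gas phase and the energies are given in electronic energy, unless something else is named; a barrier is counted from the reactant at its lowest located minimum.

On that footing, the calculation gives the step a 15.3 kcal/mol barrier in electronic energy above the reactant at its lowest located minimum at ωB97M-V/def2-TZVP//B3LYP-D3(BJ)/def2-SVP in the gas phase. Now we walk through the kinds of energy, one at a time.

Zero-point energy is the vibrational energy that a molecule keeps even in its lowest vibrational state. Once we include it, the saddle point has a 14.2 kcal/mol barrier in electronic energy with zero-point energy above the reactant at its lowest located minimum at ωB97M-V/def2-TZVP//B3LYP-D3(BJ)/def2-SVP in the gas phase.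

Enthalpy is the next kind on our list, and for enthalpy we write down a 14.0 kcal/mol barrier in enthalpy above the reactant at its lowest located minimum at ωB97M-V/def2-TZVP//B3LYP-D3(BJ)/def2-SVP in the gas phase.

Then we come to free energy, where the harmonic treatment gives a 14.6 kcal/mol barrier in free energy (harmonic, 1 atm) above the reactant at its lowest located minimum at ωB97M-V/def2-TZVP//B3LYP-D3(BJ)/def2-SVP in the gas phase. Going from electronic energy to free energy (harmonic, 1 atm) at B3LYP-D3(BJ)/def2-SVP in the gas phase moves the barrier, counted from the reactant at its lowest located minimum, by 0.7 kcal/mol, which counts as about the same.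

What about the low modes? Treated after Grimme, they give a 14.6 kcal/mol barrier in free energy (low modes after Grimme, 1 atm) above the reactant at its lowest located minimum at ωB97M-V/def2-TZVP//B3LYP-D3(BJ)/def2-SVP in the gas phase.

The standard state is the remaining choice. In the harmonic treatment, the calculation has a 14.6 kcal/mol barrier in free energy (harmonic, 1 M) above the reactant at its lowest located minimum at ωB97M-V/def2-TZVP//B3LYP-D3(BJ)/def2-SVP in the gas phase. With the Grimme treatment of the low modes, the step shows a 14.6 kcal/mol barrier in free energy (low modes after Grimme, 1 M) above the reactant at its lowest located minimum at ωB97M-V/def2-TZVP//B3LYP-D3(BJ)/def2-SVP in the gas phase.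

From where do we count? One molecule enters this step, and up to now we have started from the reactant at its lowest located minimum. The minimum at the reactant end of the path is a starting point of its own. Taken from there, the saddle point has a 15.3 kcal/mol barrier in electronic energy above the minimum at the reactant end of the path at ωB97M-V/def2-TZVP//B3LYP-D3(BJ)/def2-SVP in the gas phase.

Where does the step lead? It leads to `CC1=C(c2ccc([N+](=O)[O-])cc2)C=C[C@@H]1C=O`.

The calculation has a reaction energy of 1.5 kcal/mol in electronic energy between the minima at the two ends of the path at B3LYP-D3(BJ)/def2-SVP in the gas phase.

The step shows a reaction energy of 0.5 kcal/mol in electronic energy between the minima at the two ends of the path at ωB97M-V/def2-TZVP//B3LYP-D3(BJ)/def2-SVP in the gas phase.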